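What sits at the reacting atoms of this molecule, and what is different on the product side?

Let us read it from the drawing: `Clc1ccc(-c2cn[c:4]([N:9]=[N+:8]=[N-:1])[n:3]c2)cc1>>Clc1ccc(-c2cn[c:4]3[n:9][n:8][n:1][n:3]3c2)cc1`.

As drawn, from left to right, this step is an azide-tetrazole ring closure.

On the left stands a pyrimidine, a six-membered ring with two nitrogens. C4 is the ring carbon between those two nitrogens, and it carries the azide group through N9. One of its two ring neighbours is N3, a nitrogen with no substituent. The other neighbour of N3 is a ring carbon bearing a hydrogen. The azide group is an unbranched chain of three nitrogens: N9 on the ring, N8 in the middle with a formal plus charge, and N1 at the end with a formal minus charge. The ring carbon opposite C4 carries a phenyl ring, which has a chlorine atom opposite its point of attachment.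

On the right stands a fused bicycle with no formal charges. A five-membered ring of four nitrogens and one carbon is fused to the six-membered ring. Its atoms, taken in turn, are C4, N9, N8, N1 and N3, and it shares C4 and N3 with the pyrimidine ring.

The new bond is N3-N1: the end of the chain closes onto the ring nitrogen, and N3 now has three bonds to ring atoms. The drawing shows no bond that is lost. C4-N9 gains double-bond character.

One set of geometries, optimised at B3LYP-D3(BJ)/def2-SVP, serves both levels; all energies are electronic energies in the gas phase; reaction energies are differences between the reactant and the product, each at its lowest located minimum.

At B3LYP-D3(BJ)/def2-SVP this step's reaction energy is 6.4 kcal/mol; at ωB97M-V/def2-TZVP it is 1.1 kcal/mol, a shift of -5.3 kcal/mol.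

Among the 401 steps counted for this class, the same change of level shifts the reaction energy by -5.7 kcal/mol in the median, by -6.2 kcal/mol to -5.1 kcal/mol in eight of ten; this step, one of those counted, lies inside that span.

On a further step of the class, take 5.7 kcal/mol off its reaction energy at B3LYP-D3(BJ)/def2-SVP to estimate the one at ωB97M-V/def2-TZVP, usually to within 0.6 kcal/mol, as far as that span reaches from the median; what the margin covers is the shift's spread among the counted steps, not the error of either level.

For this step the rule yields 6.4 kcal/mol less 5.7 kcal/mol, that is 0.7 kcal/mol; at ωB97M-V/def2-TZVP the calculation gives 1.1 kcal/mol; the two values lie 0.4 kcal/mol apart, inside the margin.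

How often such an estimate holds was counted on some computed cases of the class; for further cases it may hold less often.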